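`Clc1ccccc1-[c:7]1[n:6][n:5][n:1](-c2ccccc2)[n:9]1`

Let's start with what you can read off the drawing. You have a five-membered ring made of one carbon and four nitrogens: C7, N6, N5, N1 and N9, in that order around the ring, with N9 closing back onto C7. C7 carries a chlorophenyl group, with the chlorine on the ring carbon next to the point of attachment. N1 carries a plain phenyl group. So the two substituted ring atoms are both bonded to N9, and N5 and N6 carry no group at all.

Here is the reaction as drawn, with labels on the reacting atoms: `Clc1ccccc1-[c:7]1[n:6][n:5][n:1](-c2ccccc2)[n:9]1>>Clc1ccccc1[C:7]#[N+:9][N-:1]c1ccccc1.[N:6]#[N:5]`.

As drawn, from left to right, this step is a loss of dinitrogen from a 2,5-disubstituted tetrazole to a nitrile imine.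

Now read the change off the two sides. C7-N6 breaks and N1-N5 breaks, two bonds in all, and they are the two ring bonds that hold N5 and N6 in place. N5 and N6 leave as a molecule of dinitrogen, joined by a triple bond. C7, N9 and N1 stay linked in a chain, with a triple bond between C7 and N9 as drawn, a positive formal charge on N9 and a negative one on N1. The chlorophenyl group stays on C7 and the phenyl group stays on N1 on both sides. What you cannot read off the drawing is the timing and the height, so you have questions to carry along the path.

Two conventions come first. The bond orders are of Wiberg's kind, in the IAO basis. Unless something else is named, an energy here is an electronic energy at B3LYP-D3(BJ)/def2-SVP in the gas phase, and a barrier is counted from the minimum at the reactant end of the path.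

Walk the path from the reactant end, and keep your eye on N1-N5 and on C7-N6. At 23% of the stretch of the path in which the bonds change the electronic energy at B3LYP-D3(BJ)/def2-SVP in the gas phase is 25.6 kcal/mol above the minimum at the reactant end of the path, with C7-N6 at 1.40 Å (bond order 1.12), N1-N5 at 1.82 Å (0.71).

Do these two bonds change together, or one after the other? Along the path C7-N6 lags behind N1-N5. N1-N5 reaches half of its change at 28% of the stretch of the path in which the bonds change, while C7-N6 reaches half of its change at 54% of that stretch. Along the path the bonds change in one stage.

Where does the transition state lie? The transition state comes at 58% of the stretch of the path in which the bonds change. And how far have the bond changes come there? Judged by how far the bond changes have come, the transition state is late.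

How high is the barrier? The calculation gives a barrier of 36.3 kcal/mol in electronic energy above the minimum at the reactant end of the path at B3LYP-D3(BJ)/def2-SVP in the gas phase. Right beside it stands a barrier of 45.6 kcal/mol in electronic energy above the minimum at the reactant end of the path at ωB97M-V/def2-TZVP//B3LYP-D3(BJ)/def2-SVP in the gas phase.

Now look at C7-N6 and N1-N5 at the top of the climb. At 58% of the stretch of the path in which the bonds change the electronic energy at B3LYP-D3(BJ)/def2-SVP in the gas phase is 36.3 kcal/mol above the minimum at the reactant end of the path, with C7-N6 at 1.77 Å (bond order 0.54), N1-N5 at 2.21 Å (0.29). The point at 58% of that stretch is not the path's end: its energy stands 22.2 kcal/mol above the minimum at the product end of the path. The step carries a 14.1 kcal/mol reaction energy in electronic energy between the minima at the two ends of the path at B3LYP-D3(BJ)/def2-SVP in the gas phase.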